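`CC[N-:4]/[N+:2](C)=[N:6]/C.N#CC[C:9]#[CH:5]`

Five atoms make up the ring in which the bonds change: N4, N2 and N6 from one molecule, C5 and C9 from the other. The reaction as drawn is `CC[N-:4]/[N+:2](C)=[N:6]/C.N#CC[C:9]#[CH:5]>>CC[N:4]1[N:2](C)[N:6](C)[CH:5]=[C:9]1CC#N`. The step drawn here, read from left to right, is a 1,3-dipolar cycloaddition of an azimine to an alkyne.

In the three-nitrogen molecule `CC[N-:4]/[N+:2](C)=[N:6]/C`, N2 stands in the middle of the chain and carries a methyl group and the formal positive charge. N4, at one end of the chain, carries an ethyl group and the formal negative charge. N6, at the other end, carries a methyl group and is drawn with a double bond to N2. The other molecule, `N#CC[C:9]#[CH:5]`, has a triple bond between C5 and C9. C5 is the terminal carbon with its hydrogen, and C9 carries a methylene group that bears the cyano group.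

Reading across the arrow, two bonds form: N6-C5 and N4-C9. N6-N2 drops to a single bond, and C5-C9 drops to a double bond. The product `CCN1C(CC#N)=CN(C)N1C` has a five-membered ring of three nitrogens and two carbons, and it carries no formal charges.

To follow the path in numbers, unless the sentence names something else, read every energy as electronic energy at B3LYP-D3(BJ)/def2-SVP in the gas phase and every barrier as measured from the complex of the two partners. Likewise, bond orders are Wiberg bond orders in the IAO basis. The atoms to watch are N6 and C5 on one side of the ring, and N4 and C9 on the other. 4% of the way along the stretch of the path in which the bonds change, the electronic energy at B3LYP-D3(BJ)/def2-SVP in the gas phase lies 9.1 kcal/mol above the complex of the two partners; N6-C5 measures 2.53 Å (bond order 0.07), N4-C9 measures 2.60 Å (0.06).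

Do N6-C5 and N4-C9 change one after the other, or together? Along the path N4-C9 and N6-C5 change together. N6-C5 reaches half of its change at 56% of the stretch of the path in which the bonds change, and N4-C9 reaches half of its change at 55% of that stretch.

The crest of the path comes next. Where does the transition state lie? The transition state comes at 43% of that stretch.

How far have the two forming bonds come at that point? The two forming bonds have made 33% of their change in bond order at the transition state, on average: by that measure (under 40% early, over 60% late) it is early; where it lies on the way, in per cent of the stretch, is another measure.

Which of the two stands further on there? At the transition state, N6-C5 and N4-C9 are about equally far along.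

How high does the transition state stand? The calculation puts it at a barrier of 19.0 kcal/mol above the complex of the two partners, in electronic energy at B3LYP-D3(BJ)/def2-SVP in the gas phase. Beside that stands a barrier of 20.9 kcal/mol above the complex of the two partners, in electronic energy at ωB97M-V/def2-TZVP//B3LYP-D3(BJ)/def2-SVP in the gas phase.

On the crest itself, the atoms to look at are again N6 with C5 and N4 with C9. 43% of the way along the stretch of the path in which the bonds change, the electronic energy at B3LYP-D3(BJ)/def2-SVP in the gas phase lies 19.0 kcal/mol above the complex of the two partners; N6-C5 measures 2.10 Å (bond order 0.37), N4-C9 measures 2.17 Å (0.33). From the point at 43% of that stretch the energy has 62.6 kcal/mol yet to fall to the minimum at the product end of the path. The whole step shows a reaction energy of -43.6 kcal/mol between the minima at the two ends of the path, in electronic energy at B3LYP-D3(BJ)/def2-SVP in the gas phase.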